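`CC(=O)[C@@H:2]([CH2:5]C(C)C)[O:6][CH:7]=[O:9]`

C2 carries the acetyl group and the formate oxygen O6. Its neighbour C5 carries the isopropyl group and the hydrogen H5. The formate links O6 to C7, and C7 carries the carbonyl oxygen O9.

Which bonds change? The step is drawn as `CC(=O)[C@@H:2]([CH2:5]C(C)C)[O:6][CH:7]=[O:9]>>CC(=O)/[CH:2]=[CH:5]\C(C)C.[O:6]=[CH:7][OH:9]`.

The step drawn here, read from left to right, is an ester pyrolysis (syn elimination of an acid from a carboxylic or carbonic ester).

H5-C5 breaks, H5-O9 forms and C2-O6 breaks. C5-C2 rises to a double bond, O6-C7 rises to a double bond and C7-O9 drops to a single bond. At the transition state the reacting atoms form a ring of six atoms.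

How high should the climb be from the structures alone? The forecaster reasoned that the acetyl carbonyl would conjugate with the forming double bond. The forecaster expected this to bring the barrier below that of a plain alkyl formate. The forecaster thought a formate would eliminate slightly more easily than an acetate. The isopropyl and acetyl groups on the same side of the new double bond should cost a little.

And where should the step end? The forecaster reasoned that a carbon-oxygen single bond and a carbon-hydrogen bond would be traded for a pi bond and an oxygen-hydrogen bond. That trade should cost electronic energy. Conjugation with the ketone should pull the products down, while the cis geometry should push them back up. The products should end somewhat above the reactant.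

What does the saddle point cost? For the numbers that come next, the level is ωB97M-V/def2-TZVP//B3LYP-D3(BJ)/def2-SVP in the gas phase, the energies are given in electronic energy and a barrier is counted from the reactant at its lowest located minimum, unless something else is named. The climb comes to a barrier of 54.6 kcal/mol at ωB97M-V/def2-TZVP//B3LYP-D3(BJ)/def2-SVP in the gas phase, in electronic energy, above the reactant at its lowest located minimum. The blind forecast of 43.0 kcal/mol for the barrier in electronic energy above the reactant at its lowest located minimum at ωB97M-V/def2-TZVP//B3LYP-D3(BJ)/def2-SVP in the gas phase was 11.6 kcal/mol too low.

From where else can the barrier be counted? Another starting point stands at the reactant end of the path, and there the calculation has a barrier of 53.2 kcal/mol at ωB97M-V/def2-TZVP//B3LYP-D3(BJ)/def2-SVP in the gas phase, in electronic energy, above the minimum at the reactant end of the path.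

What does the level of theory do to the number? Keeping the structures of the saddle point and of the minima on both sides as B3LYP-D3(BJ)/def2-SVP gave them, the barrier in electronic energy above the reactant at its lowest located minimum in the gas phase is 48.4 kcal/mol at B3LYP-D3(BJ)/def2-SVP, 59.4 kcal/mol at M06-2X/6-31G(d), 54.1 kcal/mol at ωB97X-D/6-311+G(d,p), 54.8 kcal/mol at ωB97X-D/def2-SVP and 54.6 kcal/mol at ωB97M-V/def2-TZVP. Each of the other levels can be held against the level of the geometry. Set against B3LYP-D3(BJ)/def2-SVP, M06-2X/6-31G(d)//B3LYP-D3(BJ)/def2-SVP raises the barrier, counted from the reactant at its lowest located minimum, by 11.0 kcal/mol; both barriers are in electronic energy in the gas phase. Next, set against B3LYP-D3(BJ)/def2-SVP, ωB97X-D/6-311+G(d,p)//B3LYP-D3(BJ)/def2-SVP raises the barrier, counted from the reactant at its lowest located minimum, by 5.7 kcal/mol; both barriers are in electronic energy in the gas phase. Last, set against B3LYP-D3(BJ)/def2-SVP, ωB97X-D/def2-SVP//B3LYP-D3(BJ)/def2-SVP raises the barrier, counted from the reactant at its lowest located minimum, by 6.4 kcal/mol; both barriers are in electronic energy in the gas phase.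

Does a continuum around the molecule move the barrier? Going from the gas phase to a conductor-like polarizable continuum model of toluene at B3LYP-D3(BJ)/def2-SVP, in electronic energy, moves the barrier, counted from the reactant at its lowest located minimum, by 0.0 kcal/mol: the two values count as about the same, and going from the gas phase to the SMD (solvation model based on density) continuum model of toluene at B3LYP-D3(BJ)/def2-SVP, in electronic energy, moves the barrier, counted from the reactant at its lowest located minimum, by 0.4 kcal/mol: the two values count as about the same. The second solvent comes next: going from the gas phase to a conductor-like polarizable continuum model of acetonitrile at B3LYP-D3(BJ)/def2-SVP, in electronic energy, moves the barrier, counted from the reactant at its lowest located minimum, by 0.1 kcal/mol: the two values count as about the same, and going from the gas phase to the SMD (solvation model based on density) continuum model of acetonitrile at B3LYP-D3(BJ)/def2-SVP, in electronic energy, moves the barrier, counted from the reactant at its lowest located minimum, by 0.3 kcal/mol: the two values count as about the same.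

Where does the step lead? The path has a 9.2 kcal/mol reaction energy at ωB97M-V/def2-TZVP//B3LYP-D3(BJ)/def2-SVP in the gas phase, in electronic energy, between the minima at the two ends of the path. The same path shows a 7.9 kcal/mol reaction energy at B3LYP-D3(BJ)/def2-SVP in the gas phase, in electronic energy, between the minima at the two ends of the path. The calculation also has a 16.4 kcal/mol reaction energy at ωB97M-V/def2-TZVP//B3LYP-D3(BJ)/def2-SVP in the gas phase, in electronic energy, between the separate, relaxed molecules of the two sides. The blind forecast of 9.0 kcal/mol for the reaction energy in electronic energy between the separate, relaxed molecules of the two sides at ωB97M-V/def2-TZVP//B3LYP-D3(BJ)/def2-SVP in the gas phase was 7.4 kcal/mol too low.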